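How close did a forecast from the structures alone come for this reaction, `[c:1]1([O-:3])c(F)c(-c2nc(-c3ccc(cc3)-c3ccsc3)no2)cc(c1F)F.[CH2:8]([Br:6])C=C>>c1(F)c(F)[c:1](c(c(c1)-c1onc(n1)-c1ccc(-c2cscc2)cc1)F)[O:3][CH2:8]C=C.[Br-:6]`?

Let us begin with what the forecaster had in front of it. The forecaster could see the structures and the two bonds that change: O3-C8 forms and C8-Br6 breaks. It could see no number of the calculation. Look at the drawing the same way. O3 bears the negative charge and is bonded to the ring carbon C1. C8 is the methylene carbon that bears Br6, and it stands next to the vinyl group. In the product, O3 is bonded to C8 and bromide appears as its own ion.

What happens here is a displacement of halide from an alkyl halide by an aryloxide.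

The forecaster reasoned that O3 would be a weak nucleophile. It reasoned that the three ring fluorines and the oxadiazole ring would spread the negative charge. The forecaster thought this would make the step less exothermic and raise the intrinsic barrier. Against this, the forecaster expected the vinyl group to lower the barrier by overlap of its pi system with the bonds being made and broken. It also expected the attraction that binds the two partners to be partly given up at the transition state. For the geometry, the forecaster expected C8-Br6 to be stretched from its usual length and O3-C8 to stand above its product value.

Now we can turn to the calculation. The energies and coordinates were obtained with the neural network potential OrbMol v2. For the energies, barriers start from the two partners' complex, as gas-phase free energy (298 K and 1 atm, low modes treated after Grimme), unless noted.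

How high is the step, then? The computation returns a barrier of 15.3 kcal/mol. The blind guess of 15.0 kcal/mol for the barrier turned out 0.3 kcal/mol too low. The path began from one starting conformer.

Next, what do the bonds look like at the transition state? GFN2-xTB yielded the Wiberg bond orders and the charges. The computed structure has O3-C8 with a bond order of 0.30 at the transition state and C8-Br6 with a bond order of 0.45, beside O3-C1 with a bond order of 1.35. Its angle across C8 is given by O3-C8-Br6 at 165° in the transition structure.

Now for the lengths, taking the bromine side first. The reactant has C8-Br6 measuring 1.97 Å in the path's first minimum, and the saddle point has C8-Br6 at 2.54 Å in the transition structure. The forecast of 2.40 Å for C8-Br6 ended up 0.14 Å too short.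

On the oxygen side, the product has O3-C8 at 1.47 Å in the path's last minimum, and the saddle point has O3-C8 measuring 2.00 Å at the saddle point. The forecast of 2.02 Å for O3-C8 turned out 0.02 Å too long. The potential approximates ωB97M-V/def2-TZVPD.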